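The bonds in play sit on a cationic gold alkyne complex: `[Au+:6]<-1(<-[C:4](C)#[C:7]1c1c(c(cc(c1F)Sc1nncs1)C(=[O:5])Nc1cccc(c1)F)[NH2:3])<-[P:2](c1ccccc1-c1ccccc1)(C(C)(C)C)C(C)(C)C>>[Au:6]([C:7]1=[C:4](C)[NH2+:3]c2c1c(F)c(Sc1nncs1)cc2C(Nc1cccc(F)c1)=[O:5])<-[P:2](C(C)(C)C)(c1ccccc1-c1ccccc1)C(C)(C)C`. In the drawing C4-N3 forms while Au6-C4 breaks. The step is the attack of an ortho heteroatom on an aryl alkyne bound to gold. The alkyne sits side-on on Au6 through C4 and C7, with a methyl group on C4 and an aryl ring on C7. The neural network potential OrbMol v2 yielded coordinates and energies. The ligands of Au6 at the start include a biphenylyl di-tert-butylphosphine, held through P2. The aryl ring carries N3 ortho to the alkyne, with H3 on that nitrogen, and an amide ortho to N3 with its oxygen O5, along with a fluorine and a thiadiazolyl sulfide. The complex is a singly charged cation, computed without a counterion.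

The forecaster saw the drawing, the kind of step, the method and a note on the starting form, but no number. The forecaster judged that the phosphine would hold the cation firmly and shield the gold while leaving the alkyne open, shaping the step mainly by making the metal less electrophilic. It reasoned that gold had to slip toward C7 for C4 to turn electrophilic. It rated N3 a poor nucleophile, an aniline nitrogen on a substituted ring whose lone pair had to twist out of conjugation, and it expected the five-membered endo closure to impose a poor angle of attack and a tight bend, which together suggested a moderate barrier. It judged the crowded ammonium nitrogen costly in the gas phase with no base present, but it set against that the new carbon-nitrogen sigma bond, the strong gold-vinyl bond and a strong hydrogen bond from the acidic H3 to O5, and it expected a slightly exothermic step. It pictured a moderately early saddle point, with gold already slipped well onto C7.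

The calculation begins with the ring closure. C4-N3 is 2.23 Å in the transition structure and 1.51 Å in the second minimum. The guess of 2.00 Å for C4-N3 at the transition state turned out 0.23 Å too short. Au6-C4 moves from 2.28 Å through 2.77 Å in the transition structure to 3.07 Å. The guess of 2.70 Å for Au6-C4 at the transition state came out 0.07 Å too short. Au6-C7 reads 2.10 Å at the saddle, against 2.30 Å in the first minimum and 2.06 Å in the second minimum. C7-C4 is 1.23 Å in the first minimum, 1.26 Å in the transition structure and 1.34 Å in the second minimum. At the saddle point the angle Au6-C7-C4 comes to 108°; it is 73° in the first minimum and 128° in the second minimum. At the transition state the angle P2-Au6-C7 is 176°, in the second minimum 178°. Au6-P2 comes to 2.31 Å at the saddle point, against 2.32 Å in the first minimum and 2.32 Å in the second minimum. The distance H3···O5 is 2.0 Å at the transition state, against 1.9 Å in the first minimum and 2.2 Å in the second minimum. In the end form Au6 holds C7 and P2, C7-C4 is a double bond, and the new five-membered ring runs through N3, which keeps H3 and carries the positive charge.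

On to the energies. OrbMol v2 was fitted to ωB97M-V/def2-TZVPD; a small network taught at this level on similar steps corrected the electronic energies. The electronic energies hold no zero-point energy. The scale is gas-phase electronic energy, from the starting form. The step climbs over a 16.8 kcal/mol barrier. The barrier is that of one starting conformer. On the barrier the forecaster named 15.0 kcal/mol, which is 1.8 kcal/mol too low. The end lies 4.8 kcal/mol below the start. The guess of -5.0 kcal/mol for the end minus the start lay 0.2 kcal/mol too low.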